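`CC/[N:3]=[CH:8]/[CH:6]=[C:2](/C)[O:4][SiH:5](C)C`

N3-Si5 has to be made and O4-Si5 has to be broken in `CC/[N:3]=[CH:8]/[CH:6]=[C:2](/C)[O:4][SiH:5](C)C>>CC[N:3](/[CH:8]=[CH:6]\[C:2](C)=[O:4])[SiH:5](C)C`. As drawn, from left to right, this step is a 1,5-shift of a silyl group from oxygen to nitrogen. The reactant is an open chain that joins an imine to a silyl enol ether: N3 is doubly bonded to C8, C8 singly to C6, C6 doubly to C2, and C2 carries O4, which is bonded to Si5. N3 bears an ethyl group, C8 and C6 one hydrogen each, and C2 a methyl group. Si5 bears one hydrogen and two methyl groups. O4 and C8 are drawn on the same side of the double bond between C6 and C2. The product is an open-chain ketone with a silylated enamine nitrogen at the other end of the chain. C8-C6 rises to a double bond and C2-O4 rises to a double bond. N3-C8 drops to a single bond and C6-C2 drops to a single bond. N3 there has three single bonds, to the ethyl group, to C8 and to Si5, and O4 is a carbonyl oxygen bonded to C2 alone. N3 and C2 are drawn on the same side of the double bond between C8 and C6. The two levels differ in how the energy is computed, not in the structures: the geometries are those of B3LYP-D3(BJ)/def2-SVP; the energies are electronic, in the gas phase; reaction energies are differences between the reactant and the product, each at its lowest located minimum. At B3LYP-D3(BJ)/def2-SVP this step's reaction energy is -2.1 kcal/mol; at B3LYP-D3(BJ)/def2-TZVP it is -1.0 kcal/mol, a shift of +1.1 kcal/mol. In this class, with 38 steps counted, the median shift is +1.5 kcal/mol, with eight of ten between +1.1 kcal/mol and +2.2 kcal/mol; not among those counted, this step lies at the lower end of that span. With a further step of this class in hand, the reaction energy at B3LYP-D3(BJ)/def2-TZVP is estimated as the one at B3LYP-D3(BJ)/def2-SVP plus 1.5 kcal/mol; 0.7 kcal/mol is the margin, as far as that span reaches from the median; such a margin covers the move from one level to the other and says nothing of the error left at the second. Applied to this step, the rule turns -2.1 kcal/mol into -0.6 kcal/mol (plus 1.5 kcal/mol); the value computed at B3LYP-D3(BJ)/def2-TZVP is -1.0 kcal/mol; the difference, 0.4 kcal/mol, is inside the margin; without the median shift the two values lie 1.1 kcal/mol apart.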